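What does it cost to turn this nitrile imine into an azine?

The step as drawn is `C[Si](C)(C)C/[C:5](=[CH:8]/[N-:9][N+:10]#[C:6]C)[CH3:7]>>C[Si](C)(C)C[C:5](/[CH:8]=[N:9]\[N:10]=[CH:6]\C)=[CH2:7]`. As drawn, from left to right, this step is a [1,6] shift of hydrogen from a methyl group, cis to the dipole on the far carbon of the vinyl group, to the nitrile carbon of an N-vinyl nitrile imine, giving an azine. This shift is one of two rival steps of this nitrile imine, and this calculation does not show it to beat the other, ring closure to a 4H-pyrazole.

Which bonds have to change? H7 sits on C7, the methyl carbon attached to C5, and it has to reach C6, the nitrile carbon, which carries a methyl group of its own. So H7-C7 breaks and H7-C6 forms. The drawing also rearranges the chain between these two carbons: C7-C5 rises to a double bond, C5-C8 drops to a single bond, C8-N9 rises to a double bond, and N10-C6 drops to a double bond. C5 also bears the trimethylsilylmethyl group. The reactant is drawn with a formal negative charge on N9 and a formal positive charge on N10, and the product carries neither.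

What charge does the travelling hydrogen carry on its way? Charges are IAO charges and bond orders are Wiberg bond orders in the IAO basis, at B3LYP-D3(BJ)/def2-SVP. The calculation has H7 with a charge of 0.12 e at the reactant end of the path, and then H7 with a charge of 0.12 e at the transition state.

How long are the two bonds to H7 at the saddle point? The optimised structure has H7-C6 at 1.40 Å and H7-C7 at 1.34 Å. For scale, the two ends of the path have H7-C7 at 1.10 Å at the reactant end of the path and H7-C6 at 1.10 Å at the product end of the path.

How far has each of these bonds come? H7-C6 stands at 45% of its change in bond order at the transition state, and H7-C7 stands at 47% of its change in bond order. At the transition state, H7-C7 and H7-C6 are about equally far along.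

And the chain of heavy atoms at that point? The saddle point shows C7-C5 with a bond order of 1.27 at the transition state, C5-C8 with a bond order of 1.45 and C8-N9 with a bond order of 1.34.

Where does this structure lie between the two ends? The transition state is central, and the path has a single stage.

How high is it? Unless the sentence names something else, read every energy as electronic energy at ωB97M-V/def2-TZVP on geometries from B3LYP-D3(BJ)/def2-SVP in the gas phase and every barrier as measured from the reactant at its lowest located minimum. The calculation gives a barrier of 24.9 kcal/mol at ωB97M-V/def2-TZVP//B3LYP-D3(BJ)/def2-SVP in the gas phase, in electronic energy, above the reactant at its lowest located minimum.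

Does a continuum of acetonitrile change that picture? At B3LYP-D3(BJ)/def2-SVP, in electronic energy, the SMD (solvation model based on density) continuum model of acetonitrile in place of the gas phase moves the barrier, counted from the reactant at its lowest located minimum, by 0.6 kcal/mol: the two values count as about the same.

Where does the step end? The path closes with a reaction energy of -25.8 kcal/mol at ωB97M-V/def2-TZVP//B3LYP-D3(BJ)/def2-SVP in the gas phase, in electronic energy, between the reactant and the product, each at its lowest located minimum.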